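How high is the barrier of `C[CH:5](C)[N:4](N)C[CH:7]=[O:8]>>C[CH:5](C)[O:8][CH:7]1C[N:4]1N`, and what do I allow for on a next step of its class?

Start with the bonds that have to be made and broken: N4-C7 and C5-O8 form, C5-N4 breaks, and C7-O8 drops to a single bond. That makes two bonds formed and one broken, with the carbon-oxygen double bond reduced to a single bond. Its class: steps of two public data sets, computed anew, in which bonds between the same elements form, break and change their order in the same pattern.

Now let us read the left-hand structure slowly, atom by atom. It is an open-chain hydrazine that also holds an aldehyde group, and it has no ring. N4 carries three groups. The first is an amino group, whose nitrogen is bonded to N4 on both sides of the arrow and stands on none of the bonds that change. The second is an isopropyl group, attached through its central carbon C5, which bears two methyl groups and one hydrogen. The third is a methylene group, which links N4 to C7. C7 is the aldehyde carbon: it bears one hydrogen and is double-bonded to O8. Neither side of the arrow shows a formal charge.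

At the saddle point of this step, the reacting atoms N4, C7, O8 and C5 form a ring of four atoms.

The product on the right is an aziridine. N4, the methylene carbon and C7 now make up a ring of three atoms. N4 keeps its amino group and has lost the isopropyl group. C7 bears its hydrogen and O8, and O8 now carries the isopropyl group through C5, so the oxygen has become an ether oxygen.

Counted from the minimum at the reactant end of the path: electronic energies, gas phase, geometries from B3LYP-D3(BJ)/def2-SVP throughout. The barrier of this step: 85.8 kcal/mol at M06-2X/def2-TZVP; 85.0 kcal/mol at ωB97M-V/def2-TZVP; the move, -0.8 kcal/mol. Over 96 steps of the class, computed alike, that change has a median of -0.6 kcal/mol; its middle eight tenths run from -2.4 kcal/mol to +0.5 kcal/mol: this step lies inside that span. Add the class's median to a barrier at M06-2X/def2-TZVP: in eight of ten or more of these steps the sum lay within 1.8 kcal/mol of the barrier at ωB97M-V/def2-TZVP; on a next step of the class allow for as much. For this step too the sum came within the allowance: 85.2 kcal/mol, 0.2 kcal/mol from its barrier at ωB97M-V/def2-TZVP; taken as it is, the barrier at M06-2X/def2-TZVP misses that at ωB97M-V/def2-TZVP by 0.8 kcal/mol; this step is itself among the 96 steps counted.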